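In `O=C(c1cccc([C:6]2=[CH:8][C:3](=[O:7])[C:9](=[O:4])[O:2]2)c1)C(F)(F)F>>O=C(c1cccc([C:6]([CH:8]=[C:3]=[O:7])=[O:2])c1)C(F)(F)F.[C-:9]#[O+:4]`, which bonds have to be made and broken, and what stands on each side of the step?

O2-C9 and C9-C3 have to be broken, and no pair of atoms unlinked in the reactant has to be joined. As drawn, from left to right, this step is a loss of carbon monoxide from a furan-2,3-dione to an alpha-oxoketene.

The reactant `[O:7]=[C:3]1[CH:8]=[C:6](c2cccc(C(=O)C(F)(F)F)c2)[O:2][C:9]1=[O:4]` holds a five-membered ring with one oxygen atom in it. In that ring, O2 links C6 to C9, C9 bears O4 as a carbonyl oxygen and is bonded to C3, and C3 bears O7 as a second carbonyl oxygen. C6-C8 is the double bond of the ring. C6 carries a phenyl ring, which has a trifluoroacetyl group in the meta position, and C8 carries one hydrogen.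

The product side holds two molecules, both open-chain at the reacting atoms. One is carbon monoxide `[C-:9]#[O+:4]`, made up of C9 and O4 alone; C9-O4, a double bond in the reactant, is a triple bond here. The other is `[O:7]=[C:3]=[CH:8][C:6](=[O:2])c1cccc(C(=O)C(F)(F)F)c1`. In this molecule O2-C6 rises to a double bond, and C6 is a ketone carbon attached to the phenyl ring. C6-C8 drops to a single bond. C3-C8 rises to a double bond, and C3 stands between C8 and O7 as the middle carbon of the ketene unit. The ketone and the ketene are joined through C8.

In this class one molecule becomes two; a single level serves throughout, B3LYP-D3(BJ)/def2-SVP in the gas phase, for geometries and harmonic frequencies too; a reaction energy here is the product side's energy less the reactant side's, taken between the separate, relaxed molecules of the two sides. For this step the calculation gives a reaction energy of 21.0 kcal/mol in electronic energy and of 16.6 kcal/mol with zero-point energy: its correction is -4.4 kcal/mol. Zero-point energy is what vibrations hold even at absolute zero; one molecule ends as two, so some vibrations have turned into free motion, and the product side holds less zero-point energy. Over 8,144 computed steps of every class in which one molecule becomes two (up to 24 non-hydrogen atoms), -3.8 kcal/mol is the median correction, and from -5.0 kcal/mol to -2.4 kcal/mol lie four in five; without a class to go by, the estimate is the electronic reaction energy less 3.8 kcal/mol, give or take 1.4 kcal/mol. Narrowed to this class (350 counted steps) the median correction is -4.3 kcal/mol and four in five fall between -4.5 kcal/mol and -3.9 kcal/mol; this step lies inside that range. To estimate the reaction energy with zero-point energy of a further step of this class, take 4.3 kcal/mol off its electronic reaction energy and allow 0.4 kcal/mol, that range's farthest reach from its median; the margins told here describe the correction's spread, not the reaction energy's accuracy. Here the rule by the count of molecules yields 17.2 kcal/mol and the calculation 16.6 kcal/mol: a gap of 0.6 kcal/mol, inside that rule's margin of 1.4 kcal/mol. Worked with the class's median, 21.0 kcal/mol less 4.3 kcal/mol comes to 16.7 kcal/mol, 0.1 kcal/mol from the computed 16.6 kcal/mol, inside the class's margin of 0.4 kcal/mol; the nearer estimate is the class's. For steps of this kind the more reliable ωB97M-V/def2-TZVP puts the electronic reaction energy about 8 kcal/mol lower than B3LYP-D3(BJ)/def2-SVP does, which would make it about +13 kcal/mol for this step.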